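On both sides of this step every bond stays in place, and one drawing serves for start and end: `CCCc1n(Cc2ccc(cc2)-c2ccccc2-c2nn[nH]n2)[c:7]([CH:1]=O)[c:4](-[n:6]2[c:3]([CH3:2])cc[c:9]2[CH3:5])[n:8]1`. The core is a five-membered imidazole ring. Its carbon between the two ring nitrogens carries a propyl chain, and the neighbouring ring nitrogen carries a benzyl group, whose phenyl ring leads on to a second phenyl ring and then to a tetrazole. That whole arm keeps its bonds and its place in the drawing, and this note leaves it aside. OrbMol v2 (a neural network potential) supplied both geometries and energies. The part that moves is a second five-membered ring, a pyrrole, joined through its nitrogen N6 to C4 of the imidazole. Picture the imidazole held still and the pyrrole as a paddle on the shaft N6-C4. The step is a biaryl-type turn through the plane. Next to the axis, C9 bears a methyl group, C3 bears a methyl group, C7 bears an acyl carbon and N8 is bare. That acyl carbon belongs to a formyl group and carries H1, while H2 sits on the methyl group at C3 and H5 on the methyl group at C9.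

The drawing leaves several things open. How far does the paddle swing, and which atom passes which as it crosses the plane of the imidazole? How near do the methyl hydrogens come to their neighbours on each edge? Does the shaft stretch, and does the angle at N6 give way? What does the crossing cost, and does the molecule finish level with its start?

Take the shape first. The twist about N6-C4 moves from about 70° in the starting form to 4° at the top of the barrier and to about 70° in the final form. At the top of the barrier C9 faces N8 and C3 faces C7. The torsion C9-N6-C4-C7 is 174° at the top of the barrier. On the edge where C9 faces N8, the closest contact at the top of the barrier is H5···N8 at 2.50 Å. Where C3 passes C7, H2···H1 closes to 1.89 Å at the top of the barrier. N6-C4 moves from 1.40 Å in the starting form to 1.41 Å at the top of the barrier and to 1.40 Å in the final form. In the starting form the angle C9-N6-C4 is 125°, at the top of the barrier 122°, in the final form 125°.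

Those are the geometries along the path, and the energies come from the same source. The potential imitates ωB97M-V in def2-TZVPD. Now for the energy at each point on the path. Numbers mean gas-phase electronic energy, measured from the first minimum. The crossing passes through a saddle point 16.2 kcal/mol above the start. A single initial conformer lies behind the barrier. The end minus the start is 0.1 kcal/mol, too little to call one the lower. One ring is symmetric about the axis in the drawing, so a turn in the opposite sense brings equivalent atoms together; it was not computed.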